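Which bonds have to be made and which have to be broken, and between which labelled atoms? Read them off the reaction as drawn: `COc1ccccc1C[CH2:7][C:5](=O)[CH:8]=[N+:1]=[N-:9]>>COc1ccccc1C[CH2:7][CH:8]=[C:5]=O.[N:1]#[N:9]`. The step drawn here, read from left to right, is a Wolff rearrangement. You make one new bond, C7-C8. You break two, C7-C5 and C8-N1. Now look at what carries these atoms, and start at the far end of the molecule, away from the reacting atoms. There you have a benzene ring with a methoxy group on it, and on the ring carbon next to that group stands the side chain. Follow the chain outward: a methylene group, then the methylene carbon C7, then the carbonyl carbon C5. What does C5 bear? It has a double bond to its oxygen, a single bond to C7 and a single bond to C8. And what sits at C8? You find one hydrogen and the diazo group. N1 is double-bonded to C8 and carries the formal positive charge, and N9, double-bonded to N1, is the terminal nitrogen with the formal negative charge. The reactant is therefore a diazoketone. What do you get on the right-hand side? You get two molecules, and the reacting atoms are shared out between them. N1-N9 rises to a triple bond, and these two atoms stand apart as dinitrogen, a neutral molecule. C5-C8 rises to a double bond, and the other molecule is a ketene: C5 now bears oxygen and C8 and nothing else, while C8 bears C7 and its hydrogen. Electronic energies in the gas phase, barriers from the reactant at its lowest located minimum; both levels on geometries from B3LYP-D3(BJ)/def2-SVP. 39.5 kcal/mol at M06-2X/def2-TZVP, 35.8 kcal/mol at ωB97M-V/def2-TZVP: this step's barrier moves by -3.7 kcal/mol between the two. Its class, 101 steps computed alike, has a median of -4.0 kcal/mol for that change, with eight of ten from -4.3 kcal/mol to -3.7 kcal/mol: this step lies at the upper edge of that span. A next step of this class computed alike: its barrier at M06-2X/def2-TZVP plus the class's median, give or take 0.3 kcal/mol, is what to expect at ωB97M-V/def2-TZVP: it held in eight of ten or more of these steps. For this step too the sum came within the allowance: 35.5 kcal/mol, 0.3 kcal/mol from its barrier at ωB97M-V/def2-TZVP; without the median added the miss is 3.7 kcal/mol; this step is itself among the 101 steps counted.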